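Let us begin with the bonds to be made and broken in `CS(=O)(=O)[N:8]=[N+:2]=[N-:1].CCOC[C:7]#[CH:5]>>CCOC[c:7]1[n:1][n:2][n:8](S(C)(=O)=O)[cH:5]1`. Two bonds form: N8-C5 and N1-C7. No bond is drawn as breaking outright, so the chain of N8, N2 and N1 stays linked and C5 stays joined to C7. On the left, C5-C7 is drawn as a triple bond, with hydrogen on C5 and the ethoxymethyl group on C7. The methanesulfonyl group stands on N8, and it stays there. On the right we count a five-membered ring of C7, N1, N2, N8 and C5.

As drawn, from left to right, this step is a 1,3-dipolar cycloaddition of an azide to an alkyne.

Now we put our questions on the board. How high does the saddle point stand at the level where it was found? And if we keep those structures and change the level, what number does each new level give for that same saddle point? The search for the saddle point and for the minima on both sides ran at B3LYP-D3(BJ)/def2-SVP, and everything else here is a single point on those structures.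

Energies are given in electronic energy at B3LYP-D3(BJ)/def2-SVP in the gas phase and a barrier is counted from the separated molecules, unless something else is named. Our starting number is a barrier of 12.4 kcal/mol at B3LYP-D3(BJ)/def2-SVP in the gas phase, in electronic energy, above the separated molecules. For the step as a whole we write down a -69.5 kcal/mol reaction energy at B3LYP-D3(BJ)/def2-SVP in the gas phase, in electronic energy, between the separate, relaxed molecules of the two sides.

We turn to the single points, and the next entry goes on the board. The calculation gives a barrier of 21.1 kcal/mol at M06-2X/def2-TZVP//B3LYP-D3(BJ)/def2-SVP in the gas phase, in electronic energy, above the separated molecules. Beside it we note a -63.9 kcal/mol reaction energy at M06-2X/def2-TZVP//B3LYP-D3(BJ)/def2-SVP in the gas phase, in electronic energy, between the separate, relaxed molecules of the two sides. Let us set this against our starting number: from B3LYP-D3(BJ)/def2-SVP to M06-2X/def2-TZVP//B3LYP-D3(BJ)/def2-SVP the barrier, counted from the separated molecules, rises by 8.7 kcal/mol; both barriers are in electronic energy in the gas phase.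

What about PBE0-D3(BJ)/def2-TZVP, on the same structures? Here we find a barrier of 15.6 kcal/mol at PBE0-D3(BJ)/def2-TZVP//B3LYP-D3(BJ)/def2-SVP in the gas phase, in electronic energy, above the separated molecules. The step as a whole carries a -70.8 kcal/mol reaction energy at PBE0-D3(BJ)/def2-TZVP//B3LYP-D3(BJ)/def2-SVP in the gas phase, in electronic energy, between the separate, relaxed molecules of the two sides. Once again we look back to where we began: from B3LYP-D3(BJ)/def2-SVP to PBE0-D3(BJ)/def2-TZVP//B3LYP-D3(BJ)/def2-SVP the barrier, counted from the separated molecules, rises by 3.2 kcal/mol; both barriers are in electronic energy in the gas phase.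

That leaves the last column on our board. Its single point yields a barrier of 18.4 kcal/mol at ωB97M-V/def2-TZVP//B3LYP-D3(BJ)/def2-SVP in the gas phase, in electronic energy, above the separated molecules. In the neighbouring row we enter a -67.5 kcal/mol reaction energy at ωB97M-V/def2-TZVP//B3LYP-D3(BJ)/def2-SVP in the gas phase, in electronic energy, between the separate, relaxed molecules of the two sides. One entry remains for this column: from B3LYP-D3(BJ)/def2-SVP to ωB97M-V/def2-TZVP//B3LYP-D3(BJ)/def2-SVP the barrier, counted from the separated molecules, rises by 6.0 kcal/mol; both barriers are in electronic energy in the gas phase.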